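What path does the step `C[c:1]1[n:5][n:9][cH:7][n:2][n:4]1.C[Si](C)(C)[C:10]#[CH:8]>>C[Si](C)(C)[C:10]1=[CH:8][C@@H:7]2[N:9]=[N:5][C@@:1]1(C)[N:4]=[N:2]2` follow, and how high is its barrier?

In the six-membered ring, C1 carries a methyl group and C7 carries a hydrogen. C1 stands between N4 and N5, and C7 stands between N2 and N9. On the alkyne, C10 carries the trimethylsilyl group and C8 carries a hydrogen. Two bonds form, C1-C10 and C7-C8. N4-N2 and N5-N9 are drawn as double bonds in the bicycle `C[Si](C)(C)C1=C[C@H]2N=N[C@]1(C)N=N2`, and C8-C10 drops from a triple to a double bond. As drawn, from left to right, this step is a Diels-Alder reaction of an azine with an alkyne.

From the structures one would expect a single transition state and no intermediate, and the path should run in one stage. The forecaster expected C7-C8 to change before C1-C10. It reasoned that the methyl and silyl groups should get in each other's way at C1-C10. It also reasoned that the silyl group should push donor character toward C8 (probably a mistake, as a silyl alkyne is usually more nucleophilic at the carbon that carries the silicon), and that C7 should be the more electrophilic ring carbon. The forecaster thought that a ring with only a weak methyl donor should react at no great speed. It also expected the distortion of a planar ring and a linear alkyne to cost energy. The forecaster concluded that the strong energy release toward the bicycle should place the transition state early, with both new bonds still long.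

The setting, unless another is named: electronic energy, B3LYP-D3(BJ)/def2-SVP, the gas phase, with a barrier measured from the complex of the two partners. The bond orders are of Wiberg's kind, in the IAO basis and the charges are IAO charges.

As for the shape of the path, the blind forecast that the path would run in one stage holds: the path has a single stage.

The atoms to watch are C1, C10, C7 and C8: 1% of the way along the stretch of the path in which the bonds change, the electronic energy at B3LYP-D3(BJ)/def2-SVP in the gas phase lies 15.4 kcal/mol above the complex of the two partners; C1-C10 measures 2.73 Å (bond order 0.05), C7-C8 measures 2.58 Å (0.06).

Where does the transition state lie? 41% of the stretch of the path in which the bonds change lies before the transition state. The blind forecast that the transition state would be early holds: at the transition state the two forming bonds stand, on average, at 31% of their change in bond order; under 40% counts as early and over 60% as late, so it is early; the per cent of the stretch measures something else, the place on the way.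

How high is the transition state? The calculation gives a barrier of 26.1 kcal/mol at ωB97M-V/def2-TZVP//B3LYP-D3(BJ)/def2-SVP in the gas phase, in electronic energy, above the complex of the two partners, beside a barrier of 24.4 kcal/mol at B3LYP-D3(BJ)/def2-SVP in the gas phase, in electronic energy, above the complex of the two partners. The blind forecast of 22.0 kcal/mol for the barrier in electronic energy above the complex of the two partners at B3LYP-D3(BJ)/def2-SVP in the gas phase proved 2.4 kcal/mol too low.

Do the two new bonds change together or one after the other? C7-C8 has made half of its change by 51% of the stretch of the path in which the bonds change, and C1-C10 has made half of its change by 60% of that stretch. The blind forecast that C7-C8 would change before C1-C10 along the path has the numbers leaning for it: they put C7-C8 ahead, though not by enough on every measure for a firm call.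

For C1-C10 and C7-C8 again, 50% of the way along the stretch of the path in which the bonds change, the electronic energy at B3LYP-D3(BJ)/def2-SVP in the gas phase lies 23.0 kcal/mol above the complex of the two partners; C1-C10 measures 2.24 Å (bond order 0.38), C7-C8 measures 1.98 Å (0.50).

From the point at 50% of that stretch the energy has 49.0 kcal/mol yet to fall to the minimum at the product end of the path. The step comes with a -26.0 kcal/mol reaction energy at B3LYP-D3(BJ)/def2-SVP in the gas phase, in electronic energy, between the minima at the two ends of the path.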